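Let us start with what is on the board: `C/[N+:4]([CH2-:9])=[CH:3]/C.c1cncc(C[C:2]#[CH:5])c1>>C[N:4]1[CH2:9][CH:5]=[C:2](Cc2cccnc2)[C@H:3]1C`. The molecule on the left is `[CH2-:9]/[N+:4](C)=[CH:3]\C`, with a positive formal charge on N4 and a negative one on C9, its methylene end. C3 is bonded to N4 by a double bond and carries a methyl group. The alkyne here is `[CH:5]#[C:2]Cc1cccnc1`, with a terminal C5 and a substituted C2. We draw two new bonds, C3-C2 and C9-C5, and a ring of five atoms closes. As drawn, C3-N4 drops to a single bond and C2-C5 drops to a double bond.

Now the one change. The other member has the alkyne `[CH:5]#[C:2]CCOC` in place of the first. In both alkynes C2 carries a methylene, and that methylene carries the varied group: the 3-pyridyl ring in one member, the methoxymethyl group in the other. The varied group is thus one saturated carbon removed from C2.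

What should that do? The forecaster reasoned that neither group could conjugate with the triple bond. It expected only a weak inductive influence on the alkyne. The forecaster thought the pyridyl ring would pull through its one methylene and slightly lower the vacant orbital of the alkyne. It expected a weaker pull from the remote ether oxygen. The forecaster expected the 3-pyridyl member to have the lower barrier, and it guessed a figure for the gap.

The setting, unless another is named: electronic energy, ωB97M-V/def2-TZVP//B3LYP-D3(BJ)/def2-SVP, the gas phase, with a barrier measured from the separated molecules. Taking the two computed barriers, the blind forecast that the 3-pyridyl member would have the lower barrier holds: the barrier in electronic energy above the separated molecules at ωB97M-V/def2-TZVP//B3LYP-D3(BJ)/def2-SVP in the gas phase for the 3-pyridyl member, -0.6 kcal/mol, is lower than that for the methoxymethyl member, 2.2 kcal/mol. As for the size of the gap, the blind forecast of 1.3 kcal/mol for the gap by which the 3-pyridyl member would lie below the other, both barriers taken in electronic energy above the separated molecules at ωB97M-V/def2-TZVP//B3LYP-D3(BJ)/def2-SVP in the gas phase, came out 1.5 kcal/mol too small, which counts as a hit. Stated from one member to the other, the barrier in electronic energy above the separated molecules at ωB97M-V/def2-TZVP//B3LYP-D3(BJ)/def2-SVP in the gas phase of the 3-pyridyl member lies 2.8 kcal/mol below that of the methoxymethyl member.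

Now the two transition states, one bond at a time. We take C3-C2 at the carbon that carries the chain, then C9-C5 at the terminal carbon. By bond order is meant the Wiberg bond order in the IAO basis, by charge the IAO charge, at B3LYP-D3(BJ)/def2-SVP. How far has each new bond come in each member? C9-C5 and C3-C2 are about equally far along at the transition state of the 3-pyridyl member, and at the transition state of the methoxymethyl member, C9-C5 and C3-C2 are about equally far along. Set side by side, the two members are about the same in the share of its change in bond order that C3-C2 has made, the share of its change in bond order that C9-C5 has made, the charge on C3, the charge on C9, the charge on C2 and the charge on C5, all at the transition state. On the position along the path, the transition state is early in both members.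

The products are `C[C@@H]1C(Cc2cccnc2)=CCN1C` and `COCCC1=CCN(C)[C@@H]1C`, each with its ring closed. For the step as a whole, the reaction energy in electronic energy between the separate, relaxed molecules of the two sides at ωB97M-V/def2-TZVP//B3LYP-D3(BJ)/def2-SVP in the gas phase for the methoxymethyl member, -85.1 kcal/mol, is higher than that for the 3-pyridyl member, -87.5 kcal/mol. We close on the second pair of barriers in the calculation, where the barrier in electronic energy above the separated molecules at B3LYP-D3(BJ)/def2-SVP in the gas phase for the methoxymethyl member, -0.4 kcal/mol, is higher than that for the 3-pyridyl member, -3.6 kcal/mol.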